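Two bonds to make and one to break: in `FC(F)C[C:4]#[CH:9].C[S:3][OH:2]>>C[S@@:3](/[CH:9]=[CH:4]/CC(F)F)=[O:2]`, C4-H2 and C9-S3 form and O2-H2 breaks. The sulfur S3 of `C[S:3][OH:2]` ends up on the terminal carbon C9, the hydrogen H2 from its oxygen O2 ends up on the inner carbon C4, and O2 stays on S3. The triple bond C4-C9 of the alkyne is drawn as a double bond in the product `C[S@](=O)/C=C/CC(F)F`, and S3-O2 goes from a single to a double bond.

The small sulfur partner stays the same in both reactions. What differs is the alkyne: `[CH:9]#[C:4]CC(F)F` carries a difluoromethyl group and `[CH:9]#[C:4]Cc1ccccc1F` carries a 2-fluorophenyl group. In each, the group hangs on the methylene carbon attached to C4. The change therefore sits one carbon further off, on no atom that gains or loses a bond and next to none of them.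

Anyone choosing between these two alkynes has plain questions. How high is the barrier in each? What does the hydrogen's move to C4 look like at each transition state? Where does each reaction end?

Start with the barrier, and with how it is counted. Here the level is ωB97M-V/def2-TZVP//B3LYP-D3(BJ)/def2-SVP in the gas phase, energies are told in electronic energy and a barrier is measured from the complex of the two partners, save where something else is named. Going from the 2-fluorophenyl member to the difluoromethyl member lowers the barrier in electronic energy above the complex of the two partners at ωB97M-V/def2-TZVP//B3LYP-D3(BJ)/def2-SVP in the gas phase by 2.2 kcal/mol, from 23.1 kcal/mol to 20.9 kcal/mol.

Now the transition state of each member, one bond at a time. By bond order is meant the Wiberg bond order in the IAO basis, at B3LYP-D3(BJ)/def2-SVP. Start at C4, the reacting carbon attached to the methylene carbon that bears the group. H2 is leaving O2 for C4, and the two bonds to ask about there are C4-H2 and O2-H2. Which of them has come further in the 2-fluorophenyl member? O2-H2 and C4-H2 are about equally far along at the transition state of the 2-fluorophenyl member. And in the difluoromethyl member? O2-H2 and C4-H2 are about equally far along at the transition state of the difluoromethyl member.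

Then comes C9-S3, the new bond at the terminal carbon. How does it compare from one member to the other, and how evenly do the three bonds change? The two members are about the same in the mean share of their change in bond order that the three forming and breaking bonds have made, the share of its change in bond order that C4-H2 has made, the share of its change in bond order that C9-S3 has made, the share of its change in bond order that O2-H2 has made and the synchronicity, all at the transition state.

Where does the saddle point stand on the path? The transition state is early in both members.

And where does the step end? The reaction energy in electronic energy between the minima at the two ends of the path at ωB97M-V/def2-TZVP//B3LYP-D3(BJ)/def2-SVP in the gas phase for the 2-fluorophenyl member, -24.0 kcal/mol, and that for the difluoromethyl member, -24.6 kcal/mol, are about the same.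

One more check remains: how much does the barrier picture hang on the level? The level used for the geometries comes out with a 20.6 kcal/mol barrier in electronic energy above the complex of the two partners at B3LYP-D3(BJ)/def2-SVP in the gas phase for the 2-fluorophenyl member. Beside it stands a 19.7 kcal/mol barrier in electronic energy above the complex of the two partners at B3LYP-D3(BJ)/def2-SVP in the gas phase for the difluoromethyl member.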